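In `C/[N:4]=[C:1](\C)[CH-:5][N+:2]#[C:3]c1cccc(C(F)(F)F)c1>>C[n:4]1[c:1](C)[cH:5][n:2][c:3]1-c1cccc(C(F)(F)F)c1`, one methyl group sits on N4 and another on C1, and an aryl ring sits on C3. The step drawn here, read from left to right, is a ring closure of a C-imidoyl nitrile ylide to an imidazole.

That aryl ring carries a trifluoromethyl group in the meta position. The reactant is an open chain of five reacting atoms, running N4, C1, C5, N2, C3, with a group on each end of the chain and one on C1. N4 bears its methyl group and is joined to C1 by a double bond. C1 bears the second methyl group and is joined to C5 by a single bond. C5 bears one hydrogen and the formal negative charge, and it stands between C1 and N2. N2 bears the formal positive charge, has no substituent of its own, and is joined to C3 by a triple bond. C3 has two neighbours as drawn, N2 and the aryl ring.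

One bond forms in this step: C3-N4, between the two ends of the chain. That new bond closes a five-membered ring. Three other bonds change order. C5-C1 rises to a double bond. C1-N4 drops to a single bond. C3-N2 goes from a triple bond to a double bond. The hydrogen on C5 stays where it is.

The product `C[c:1]1[cH:5][n:2][c:3](-c2cccc(C(F)(F)F)c2)[n:4]1C` is an uncharged imidazole, and what is new in it is that ring, with N4 now bonded to C3 as well as to C1 and its methyl group.

On geometries from B3LYP-D3(BJ)/def2-SVP throughout: electronic energies in the gas phase, with barriers from the reactant at its lowest located minimum. The barrier of this step: 1.1 kcal/mol at B3LYP-D3(BJ)/def2-SVP; 2.2 kcal/mol at ωB97M-V/def2-TZVP; the move, +1.1 kcal/mol. That move has a median of -0.5 kcal/mol in its class (42 steps computed alike) and runs from -0.9 kcal/mol to +1.0 kcal/mol in eight of ten: this step lies over the upper end of that span. A small median move, -0.5 kcal/mol: what counts on a next step of this class computed alike is the allowance, 1.5 kcal/mol around the barrier at B3LYP-D3(BJ)/def2-SVP with the median added: it held in eight of ten or more of these steps. For this step the sum is 0.6 kcal/mol and the barrier at ωB97M-V/def2-TZVP 2.2 kcal/mol: 1.6 kcal/mol apart, outside the allowance; taken as it is, the barrier at B3LYP-D3(BJ)/def2-SVP misses that at ωB97M-V/def2-TZVP by 1.1 kcal/mol; this step is itself among the 42 steps counted.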